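`FC(F)[CH2:4]/[CH:5]=[CH:2]\[CH:7]=[CH2:6]`

H4-C6 forms, H4-C4 breaks. That is the whole job for the hydrogen: it leaves one end of a five-carbon chain and lands on the other.

I start from `FC(F)[CH2:4]/[CH:5]=[CH:2]\[CH:7]=[CH2:6]`. C4 carries H4 and the difluoromethyl group. C4 is joined to C5, C5 to C2, C2 to C7, C7 to C6. C6 is a terminal methylene end.

Now the carbon skeleton. C4-C5 rises to a double bond. C5-C2 drops to a single bond. C2-C7 rises to a double bond. C7-C6 drops to a single bond. I check this against the product, `FC(F)/[CH:4]=[CH:5]/[CH:2]=[CH:7]\[CH3:6]`. C6 is now a methyl group holding the former H4. The difluoromethyl group sits on a doubly bonded C4. Both sides are conjugated dienes with the same atoms. Good, the bookkeeping closes.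

The geometries, saddle point and minima alike, come from B3LYP-D3(BJ)/def2-SVP in the gas phase. Every other level is a single point on those structures.

What do I want to know? How high is the barrier for moving H4 across? What does each of the other levels say for it? And what separates the two dienes in energy?

I fix the convention before any value: energies are given in electronic energy at B3LYP-D3(BJ)/def2-SVP in the gas phase, unless something else is named, and a barrier is counted from the reactant at its lowest located minimum.

For the climb, on the geometries optimised at B3LYP-D3(BJ)/def2-SVP, the saddle point's and those of the minima on both sides, the barrier in electronic energy above the reactant at its lowest located minimum in the gas phase comes to 36.0 kcal/mol at B3LYP-D3(BJ)/def2-SVP, 37.4 kcal/mol at B3LYP-D3(BJ)/def2-TZVP, 39.6 kcal/mol at M06-2X/def2-TZVP and 39.1 kcal/mol at ωB97X-D/def2-TZVP.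

Next, the two sides of the reaction. At the geometry's own level I get a reaction energy of -0.9 kcal/mol in electronic energy between the separate, relaxed molecules of the two sides at B3LYP-D3(BJ)/def2-SVP in the gas phase. With the triple-zeta single point there is a reaction energy of -0.7 kcal/mol in electronic energy between the separate, relaxed molecules of the two sides at B3LYP-D3(BJ)/def2-TZVP//B3LYP-D3(BJ)/def2-SVP in the gas phase. Then comes a reaction energy of -0.3 kcal/mol in electronic energy between the separate, relaxed molecules of the two sides at M06-2X/def2-TZVP//B3LYP-D3(BJ)/def2-SVP in the gas phase. The fourth entry is a reaction energy of -0.3 kcal/mol in electronic energy between the separate, relaxed molecules of the two sides at ωB97X-D/def2-TZVP//B3LYP-D3(BJ)/def2-SVP in the gas phase.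

Now the shifts of the barrier against the geometry's own level, in the same order. To begin, in electronic energy in the gas phase, the change from B3LYP-D3(BJ)/def2-SVP to B3LYP-D3(BJ)/def2-TZVP//B3LYP-D3(BJ)/def2-SVP raises the barrier, counted from the reactant at its lowest located minimum, by 1.4 kcal/mol. Next, in electronic energy in the gas phase, the change from B3LYP-D3(BJ)/def2-SVP to M06-2X/def2-TZVP//B3LYP-D3(BJ)/def2-SVP raises the barrier, counted from the reactant at its lowest located minimum, by 3.6 kcal/mol. Finally, in electronic energy in the gas phase, the change from B3LYP-D3(BJ)/def2-SVP to ωB97X-D/def2-TZVP//B3LYP-D3(BJ)/def2-SVP raises the barrier, counted from the reactant at its lowest located minimum, by 3.1 kcal/mol.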